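`Fc1ccc(-n2c[c:7]([CH2:4][NH:3]Cc3ccncc3)[c:5](-[c:1]3[cH:2]ccc[c:9]3[CH3:8])[n:6]2)c(F)c1`

The groups that flank the C1-C5 bond set the terms of this case.

`Fc1ccc(-n2c[c:7]([CH2:4][NH:3]Cc3ccncc3)[c:5](-[c:1]3[cH:2]ccc[c:9]3[CH3:8])[n:6]2)c(F)c1`

Next to the axis, C7 bears a methylene carbon, N6 is bare, C9 bears a methyl group and C2 bears a hydrogen. The moving part is the benzene ring with its methyl group, which turns about C1-C5 against the pyrazole. That pyrazole also carries a difluorophenyl group on its other ring nitrogen, and the arm leaving C7 runs through C4 and N3 towards a pyridine ring. What happens here is a biaryl-type turn through the plane.

The forecast began from the drawing alone and took the passage with the methyl on C9 facing N6 as the easier of the flat routes open to the ring, reasoning that each crowded contact there pairs a substituent with something small or with a lone pair. It judged the methyl on C9, pointing at the lone pair of N6, to be a forgiving contact, with no hydrogen on N6 and with the outward-splayed angles of the five-membered ring opening the gap. On the far side it saw H2 on C2 pushing against the methylene C4 and its hydrogens, an ordinary clash of an ortho hydrogen against an alkyl group, again eased by the pyrazole geometry. It still counted a real contact on each side, and it charged the passage with the loss of any favourable contact between the side-chain amine and the face of the tolyl ring, repaid only a little by the conjugation gained at planarity. Relaxation could let the arm at C4 swing away and the bond angles splay, so it settled on a moderate barrier, above that of an unsubstituted aryl pyrazole and well below that of a doubly ortho-blocked biaryl. For the start it pictured rings clearly twisted by the methyl and the neighbouring arm, somewhat short of perpendicular, with some conjugation surviving.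

The calculation took up the same passage, and its energies lead the account. Barriers are gas-phase electronic energies above the starting form. Behind the numbers is a neural network potential, OrbMol v2, built to match ωB97M-V/def2-TZVPD; only one starting conformer was followed. Start and end differ by 0.6 kcal/mol and count as level. The turn costs a barrier of 4.1 kcal/mol. On the barrier the forecaster said 5.5 kcal/mol, which is 1.4 kcal/mol too high.

The geometry along the path gives the remaining detail. At the top C9 faces N6 and C2 faces C7, and the torsion C9-C1-C5-C7 is 177° at the top. The nearest approach on that side is H8···N6 at 2.50 Å, and H2···H4 closes to 2.02 Å at the top. C1-C5 stays at 1.48 Å throughout, and at the top the angle C2-C1-C5 comes to 118°; it is 119° at the outset and 118° at the finish. The group joined through C7-C4 turns along with it, and the torsion C5-C7-C4-N3 measures -65° at the top. The angle between the two ring planes moves from about 55° through 3° at the top to about 45°. For the twist at the start the guess was 58°, about 3° too wide. The other way through the plane, with C9 facing C7, was not computed.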